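Start with the drawing. In `CCO[C:8]1=[CH:3]CCCC1` the double bond runs between C8 and C3. C8 bears the ethoxy group and a ring carbon, with no hydrogen; C3 bears one hydrogen and a ring carbon. Both sit in a six-membered ring. In diazomethane, `[CH2:5]=[N+:4]=[N-:6]`, the methylene end is C5, the central nitrogen is N4 and the terminal nitrogen is N6.

Two orientations are possible. One is the ethoxy-bearing carbon at carbon path, `[CH2:5]=[N+:4]=[N-:6].CCO[C:8]1=[CH:3]CCCC1>>CCO[C@:8]12CCCC[C@H:3]1[N:6]=[N:4][CH2:5]2`. Here C5-C8 forms and N6-C3 forms, and the product `CCO[C@]12CCCC[C@H]1N=NC2` carries the methylene group on the ethoxy-bearing carbon. The other is the ethoxy-bearing carbon at nitrogen path, `[CH2:5]=[N+:4]=[N-:6].CCO[C:8]1=[CH:3]CCCC1>>CCO[C@:8]12CCCC[C@H:3]1[CH2:5][N:4]=[N:6]2`. Here C5-C3 forms and N6-C8 forms, and the product `CCO[C@:8]12CCCC[C@H:3]1[CH2:5][N:4]=[N:6]2` carries a nitrogen on the ethoxy-bearing carbon. In both, C5-N4 drops to a single bond and C8-C3 drops to a single bond. Two bonds form on each path, and at the transition state the reacting atoms form a ring of five atoms on each.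

The forecaster reasoned that C5 would be the nucleophilic end of the dipole and N6 the comparatively electrophilic one. It thought that the ethoxy group would push electron density onto C3. The forecaster reasoned that C5 would pair with C3 and that N6 would then close onto C8, where the oxygen should support positive character. The forecaster expected that the ethoxy-bearing carbon at nitrogen path would have the lower barrier. It guessed a figure for the gap as well.

For the energies, the level is ωB97M-V/def2-TZVP//B3LYP-D3(BJ)/def2-SVP in the gas phase, the energies are given in electronic energy and a barrier is counted from the separated molecules, unless something else is named. The blind forecast that the ethoxy-bearing carbon at nitrogen path would have the lower barrier holds: the barrier in electronic energy above the separated molecules at ωB97M-V/def2-TZVP//B3LYP-D3(BJ)/def2-SVP in the gas phase on the ethoxy-bearing carbon at carbon path, 25.8 kcal/mol, is higher than that on the ethoxy-bearing carbon at nitrogen path, 24.2 kcal/mol. On the size of the gap, the blind forecast of 3.0 kcal/mol for the gap by which the ethoxy-bearing carbon at nitrogen path would lie below the other, both barriers taken in electronic energy above the separated molecules at ωB97M-V/def2-TZVP//B3LYP-D3(BJ)/def2-SVP in the gas phase, came out 1.4 kcal/mol too large, which counts as a hit.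

Now the paths themselves, one at a time. By bond order is meant the Wiberg bond order in the IAO basis, by charge the IAO charge, at B3LYP-D3(BJ)/def2-SVP. How far have the new bonds come? C5-C8 stands at 39% of its change in bond order at the transition state of the ethoxy-bearing carbon at carbon path, and N6-C3 stands at 33% of its change in bond order. On the other path, C5-C3 stands at 37% of its change in bond order at the transition state of the ethoxy-bearing carbon at nitrogen path, and N6-C8 stands at 27% of its change in bond order. As for position along the path, the transition state is early in both paths.

Setting the two barriers side by side, the barrier in electronic energy above the separated molecules at ωB97M-V/def2-TZVP//B3LYP-D3(BJ)/def2-SVP in the gas phase of the ethoxy-bearing carbon at nitrogen path lies 1.6 kcal/mol below that of the ethoxy-bearing carbon at carbon path. The ethoxy-bearing carbon at nitrogen path is favoured over the ethoxy-bearing carbon at carbon path, of the paths computed. For a second reading of the pair, the barrier in electronic energy above the separated molecules at B3LYP-D3(BJ)/def2-SVP in the gas phase on the ethoxy-bearing carbon at carbon path, 21.6 kcal/mol, is higher than that on the ethoxy-bearing carbon at nitrogen path, 19.9 kcal/mol. At the product end, the reaction energy in electronic energy between the separate, relaxed molecules of the two sides at ωB97M-V/def2-TZVP//B3LYP-D3(BJ)/def2-SVP in the gas phase on the ethoxy-bearing carbon at carbon path, -33.6 kcal/mol, is higher than that on the ethoxy-bearing carbon at nitrogen path, -36.2 kcal/mol.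

Charges on the reacting atoms come next. The two ring atoms show a charge of 0.20 e on C8 at the transition state of the ethoxy-bearing carbon at carbon path and a charge of -0.23 e on C3. Beside them stands a charge of -0.29 e on C5. On the other path, the ring atoms show a charge of 0.17 e on C8 at the transition state of the ethoxy-bearing carbon at nitrogen path and a charge of -0.18 e on C3. Beside them stands a charge of -0.27 e on C5. The terminal nitrogen is the atom to set side by side: the charge on N6 at the transition state of the ethoxy-bearing carbon at nitrogen path, -0.17 e, is more negative than that at the transition state of the ethoxy-bearing carbon at carbon path, -0.11 e.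

Does the charge on N6 at the transition state go along with the barrier?

In this pair the lower barrier in electronic energy above the separated molecules at ωB97M-V/def2-TZVP//B3LYP-D3(BJ)/def2-SVP in the gas phase goes with the more negative charge on N6 at the transition state.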